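A: Start at the reactant end, with every bond as drawn. The reactant is `[H]/[O+:7]=[C-:4]/[CH:9](O)[CH:5]=O`. C4 is the carbon with the formal negative charge, doubly bonded to the positively charged O7, which carries a hydrogen. C4 is also bonded to C9, and C9 holds a hydroxyl group, a hydrogen and the aldehyde carbon C5.

B: And the product end?

A: `O=[CH:5]/[C:4]([OH:7])=[CH:9]/O`. The aldehyde group now hangs on C4. So C9-C5 breaks and C4-C5 forms. In the drawing, C4-O7 drops to a single bond and C9-C4 rises to a double bond.

B: Then the aldehyde carbon walks from one carbon to its neighbour. C4, C9 and C5 make a three-membered ring at the transition state, and O7 stands outside that ring. What do you want to know from the path?

A: Three things. How is C5 shared between C9 and C4 at the top? Where on the path does the top lie? And which of the two bonds to C5 changes ahead of the other, if either does?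

B: Set the conventions before any value is named.

A: For the bonding, by bond order is meant the Wiberg bond order in the IAO basis, by charge the IAO charge. For the energies, energies are given in electronic energy at B3LYP-D3(BJ)/def2-SVP in the gas phase, unless something else is named, and a barrier is counted from the minimum at the reactant end of the path.

B: Go to the top, then, and look at C5 and its two carbon partners.

A: As for its place, the transition state comes at 37% of the stretch of the path in which the bonds change. At that point both contacts of C5 can be read side by side: 37% into the stretch of the path in which the bonds change, the electronic energy at B3LYP-D3(BJ)/def2-SVP in the gas phase stands at 8.1 kcal/mol above the minimum at the reactant end of the path; C4-C5 is 1.94 Å long (bond order 0.39), C9-C5 is 1.70 Å long (0.63).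

B: How is that position graded?

A: Judged by how far the bond changes have come, the transition state is early.

B: And the height of the climb?

A: The path itself has an 8.1 kcal/mol barrier in electronic energy above the minimum at the reactant end of the path at B3LYP-D3(BJ)/def2-SVP in the gas phase. A single-point energy on the same geometries yields a 10.5 kcal/mol barrier in electronic energy above the minimum at the reactant end of the path at ωB97M-V/def2-TZVP//B3LYP-D3(BJ)/def2-SVP in the gas phase.

B: Beyond the top I would keep my eye on the same two distances. Is C5 still held by C9 further on, and what has become of its link to C4?

A: Take a point on the product side of the stretch. In the calculation, 75% into the stretch of the path in which the bonds change, the electronic energy at B3LYP-D3(BJ)/def2-SVP in the gas phase stands at 16.7 kcal/mol below the minimum at the reactant end of the path; C4-C5 is 1.50 Å long (bond order 1.01), C9-C5 is 2.07 Å long (0.15).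

B: Does anything interrupt the path between the two ends, such as a second stage?

A: The path has a single stage.

B: That leaves your third question, the order of the two bonds to C5.

A: The computed bond orders settle it: along the path C4-C5 and C9-C5 change together.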